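The forecaster could see the drawn structures, the list of changing bonds, the level and the medium; it could see no number from the calculation. The reaction as drawn: `[H]/N=C(/C/[C:5](=[N:7]/[H])[CH2:1][CH3:3])NC>>[H]/N=C(/C[C:5]#[N:7])NC.[CH2:3]=[CH2:1].[H][H]`. Reading it off: N7 is double-bonded to C5 and carries H7. C5 also carries the ethyl group through C1, and C3 is the methyl end of that group, with H3 on it. Three bonds break, namely C3-H3, C1-C5 and N7-H7, and one forms, H7-H3. C1-C3 rises to a double bond, and C5-N7 becomes the triple bond of the cyano group. The reacting atoms H7, N7, C5, C1, C3 and H3 form a ring of six atoms at the transition state. Three species come out: the nitrile, ethylene and dihydrogen.

The forecaster reasoned that swapping three strong single bonds for two new pi bonds and a bond between the hydrogens would be costly. It thought that neither N7 nor C3 would give up its hydrogen easily. It argued that both hydrogens would have to be brought into contact while still partly bound to those atoms. From these costs the forecaster inferred its barrier. On the geometry, the forecaster reasoned that H7-H3 would be nearly complete at the saddle point, since the dihydrogen could depart only then. It expected that bond to stay somewhat stretched relative to free dihydrogen. It expected N7-H7 to be lengthened already. The forecaster concluded that the transition state should be late, because much bond reorganization would have to happen before the three fragments could separate.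

Now the calculation. The saddle point carries a single imaginary frequency of 917i cm-1, and the path runs in one stage. Along that motion, C3-H3 makes up 43% of the stretching of the four forming and breaking bonds in the imaginary mode, and N7-H7 makes up 34% of the stretching of the four forming and breaking bonds in the imaginary mode. For the other two bonds, H7-H3 makes up 17% of the stretching of the four forming and breaking bonds in the imaginary mode, and C1-C5 makes up 6% of the stretching of the four forming and breaking bonds in the imaginary mode.

Lengths next, starting with the new bond. The optimised saddle point has an H7-H3 distance of 0.87 Å at the transition state, set against an H7-H3 distance of 0.76 Å at the product end of the path. The blind forecast of 0.98 Å for H7-H3 at the transition state is 0.11 Å longer than the calculated value. Over on nitrogen, the path runs from an N7-H7 distance of 1.03 Å at the reactant end of the path to an N7-H7 distance of 1.53 Å at the transition state. The forecast of 1.40 Å for N7-H7 is 0.13 Å shorter than the calculated value. On the carbon side it runs from a C3-H3 distance of 1.10 Å at the reactant end of the path to a C3-H3 distance of 1.68 Å at the transition state. The skeleton bond goes from a C1-C5 distance of 1.51 Å at the reactant end of the path to a C1-C5 distance of 2.18 Å at the transition state.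

Then the energies: barriers are counted from the minimum at the reactant end of the path; unless something else is named they are given in electronic energy, in the gas phase, at ωB97M-V/def2-TZVP//B3LYP-D3(BJ)/def2-SVP. The overall balance comes to a reaction energy of 47.6 kcal/mol in electronic energy between the minima at the two ends of the path at ωB97M-V/def2-TZVP//B3LYP-D3(BJ)/def2-SVP in the gas phase. For the climb itself, with the saddle point and the minima on both sides kept as optimised at B3LYP-D3(BJ)/def2-SVP, the barrier in electronic energy above the minimum at the reactant end of the path in the gas phase comes to 83.2 kcal/mol at B3LYP-D3(BJ)/def2-SVP, 87.4 kcal/mol at M06-2X/def2-TZVP and 89.4 kcal/mol at ωB97M-V/def2-TZVP. The blind forecast of 72.0 kcal/mol for the barrier in electronic energy above the minimum at the reactant end of the path at ωB97M-V/def2-TZVP//B3LYP-D3(BJ)/def2-SVP in the gas phase lies 17.4 kcal/mol under the calculated value.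

On to the electrons, where by bond order is meant the Wiberg bond order in the IAO basis, by charge the IAO charge, at B3LYP-D3(BJ)/def2-SVP. The three breaking bonds keep a C3-H3 bond order of 0.25 at the transition state, a C1-C5 bond order of 0.33 and an N7-H7 bond order of 0.27. The bonds under construction show an H7-H3 bond order of 0.63, a C1-C3 bond order of 1.61 and a C5-N7 bond order of 2.52. Charges on the migrating hydrogens, one at a time: the calculation has H3 with a charge of 0.12 e at the reactant end of the path, then H3 with a charge of -0.04 e at the transition state. The other hydrogen goes from H7 with a charge of 0.23 e at the reactant end of the path to H7 with a charge of 0.09 e at the transition state. At nitrogen the pair is N7 with a charge of -0.45 e at the reactant end of the path and N7 with a charge of -0.28 e at the transition state.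

For the two bonds that release the hydrogens, C3-H3 has covered 74% of the way to its product bond order, and N7-H7 has covered 71% of the way to its product bond order. C3-H3 and N7-H7 are about equally far along at the transition state, and along the path C3-H3 and N7-H7 change together. For the skeleton bond and the bond between the hydrogens, C1-C5 has covered 67% of the way to its product bond order at the transition state, and H7-H3 has covered 63% of the way to its product bond order. C1-C5 and H7-H3 are about equally far along at the transition state.

Now the look of the saddle point as a whole. On average the four forming and breaking bonds stand at 69% of their change in bond order at the transition state. The blind forecast that the transition state would be late holds: the transition state is late.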